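Start with the groups in the drawing: `C[C:6]1(C)[O:9][CH:1]=[C:8]1c1ccc(C#N)cc1>>C[C:6](C)=[C:8](c1ccc(C#N)cc1)[CH:1]=[O:9]`. Two methyl groups sit on C6, a phenyl ring bearing a cyano group at its para position sits on C8, and C1 carries a single hydrogen. O9 has no group of its own; it links C6 and C1. The starting material is a four-membered ring with one oxygen and three carbons, and with one carbon-carbon double bond in it. That double bond lies between C1 and C8, and C6 is a saturated carbon with no hydrogen on it, flanked by O9 and C8. The aryl ring is attached directly to one end of the double bond, and the ring oxygen to the other end. The ring opens when O9-C6 breaks, the one bond drawn as lost in this reaction. In the same step, O9-C1 rises to a double bond, C8-C6 rises to a double bond, and C1-C8 drops to a single bond. The product is an open chain in which C1 is now an aldehyde carbon and C6 an alkene carbon.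

The numbers of 58 reactions of our own computing, each, as drawn, a four-electron ring opening of a 2H-oxete, stand together on a card (a summary in numbers, counted over reactions of one class) of this reaction's class; these reactions all start from 2H-oxete, 3-methyl-2H-oxete, or a 2,2-dimethyl-2H-oxete with a group at position 3. The setting: electronic energy, ωB97M-V/def2-TZVP//B3LYP-D3(BJ)/def2-SVP, the gas phase; a barrier is measured from the minimum at the reactant end of the path. On the card the middle eight tenths of the barriers run from 25.6 kcal/mol to 30.1 kcal/mol, around a median of 27.9 kcal/mol. On its own members, one left out at a time, the card's estimate errs by 1.4 kcal/mol on the mean and stays within two kcal/mol for 76% of them. This reaction's own estimate, made without it, is 28.0 kcal/mol. Calculated, this reaction's barrier is 27.7 kcal/mol. Held against the range that eight in ten of the card's barriers fill, this barrier lies inside it. The estimate is 0.3 kcal/mol too high; this miss is smaller than the card's mean error, 1.4 kcal/mol. At the saddle point, for O9-C6 the card's middle eight tenths run from 2.06 Å to 2.12 Å, the card's estimate is 2.09 Å, the calculated length 2.10 Å.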